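A: The problem as set. Take `N[C:2](=[O:6])[C:4](=[O:8])[CH3:7]>>N[C+:2]([OH:6])[C:4]([O-:8])=[CH2:7]`, in which H7 of the methyl group is handed to the amide oxygen O6 within one molecule. How high is the barrier above the reactant, and where does the transition state lie between reactant and product?

The energies at ωB97X-D3/def2-TZVP are electronic energies in the gas phase, each side as the set optimised it: the energies and the saddle point come from the data set of Grambow, Pattanaik and Green, which checked that the motion of the imaginary mode fits the bonds that change and reports no path followed down from the saddle point. Ours, at B3LYP-D3(BJ)/def2-SVP on the set's geometries, are the bond orders (Wiberg, IAO basis), the IAO charges and any energy named at that level.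

B: Which bonds are at stake?

A: As drawn, C7-H7 breaks and O6-H7 forms. C7-C4 rises to a double bond, while C2-O6 and C4-O8 each drop to a single bond. The product is drawn with a positive formal charge on C2 and a negative one on O8. The reacting atoms H7, C7, C4, C2 and O6 make a ring of five at the transition state.

B: What would one say with the structures alone?

A: The forecaster reasoned that both carbonyl groups give up their pi bonds and that the product should therefore be costly. It expected the barrier to stand only slightly over that cost. The forecaster thought that the ring would add hardly anything to the climb. It also argued that H7 should leave toward O6 while C7 would need to overlap with the C4 carbonyl, and that this conflict should add somewhat to the barrier. With so costly a product, the forecaster expected C7-H7 to be strongly stretched and O6-H7 to be close to its final length.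

B: Then the energies.

A: The calculation finds a reaction energy that comes to 42.2 kcal/mol. For the climb itself there is a barrier above the reactant that comes to 49.7 kcal/mol. On this height, the blind forecast of 55.0 kcal/mol for the barrier lies 5.3 kcal/mol over the calculated value.

B: And the way back?

A: It has a reverse barrier above the product that comes to 7.5 kcal/mol.

B: Where does H7 sit at the saddle point?

A: The optimised structure has O6-H7 at 1.12 Å and C7-H7 at 1.63 Å at the transition state. For reference, H7 shows a C7-H7 distance of 1.09 Å in the reactant and an O6-H7 distance of 0.97 Å in the product. The blind forecast of 1.08 Å for O6-H7 at the transition state is 0.04 Å shorter than the calculated value and counts as a hit. Concerning the breaking bond, the forecast of 1.60 Å for C7-H7 is 0.03 Å shorter than the calculated value and counts as a hit.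

B: What do the bond orders say on position?

A: Computed from them, the two forming and breaking bonds have made 68% of their change in bond order on average, and the saddle point is late.

The answer: a barrier of 49.7 kcal/mol above the reactant at ωB97X-D3/def2-TZVP; a late transition state.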